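Student: How high is the barrier when the methoxy group in `C#CC1(OC)OC1O` moves across the three-membered ring, and how near could a guess from the drawings alone come?

Let me begin with what the forecaster could see, and what not. It had the two structures, the list of bonds that change, the method and the medium. It had no energy, no distance and no bond order from the calculation. With labels, the step is `C#C[C:6]1([O:5]C)[O:7][CH:4]1O>>C#C[C:6](=[O:7])[CH:4](O)[O:5]C`. In the reactant, C4, C6 and O7 make up a ring of three atoms. C6 carries the ethynyl group and the methoxy oxygen O5, and C4 carries a hydroxyl group. In the product, O5 sits on C4, and O7 is the oxygen of a ketone at C6. Reading the drawings, C4-O5 forms, C4-O7 breaks, C6-O5 breaks, and C6-O7 rises to a double bond. The reacting atoms C4, O5, C6 and O7 form a ring of four atoms at the transition state.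

Now the reasoning toward the barrier. The forecaster reasoned that opening the small ring would pay back part of the cost of stretching the ring bond at C4. It thought that the hydroxyl group on C4 could support that carbon while O7 leaves. It expected the new ketone next to the triple bond to help the product side. Against this, the forecaster argued that no acid and no solvent would assist the departure of O7, and that passing an alkoxy group across so small an array should be costly. The forecaster weighed these points into one guessed barrier.

On geometry, the forecaster pictured O5 bridging the two carbons while O7 would stay attached to C6. It expected the ring bond from C4 to O7 to be clearly stretched at the saddle point, and it expected the new bond from O5 to C4 to be still long. With one bond partly gone and the other partly made, the forecaster judged that the transition state should lie midway between the two ends.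

Then the calculation. For the geometry, the saddle point has lengths of 2.15 Å for C4-O5 and 2.30 Å for C4-O7 and 1.56 Å for C6-O5 at the transition state. As starting values, the calculation gives a C4-O7 distance of 1.42 Å at the reactant end of the path and a C6-O5 distance of 1.38 Å. The motion across the saddle point has a single imaginary frequency of 290i cm-1.

How far has each bond come? A convention is needed here: by bond order is meant the Wiberg bond order in the IAO basis, by charge the IAO charge, at B3LYP-D3(BJ)/def2-SVP. By that measure, C4-O7 has made 83% of its change in bond order at the transition state. For the new bond, C4-O5 has made 21% of its change in bond order, and for the bond that the methoxy oxygen gives up, C6-O5 has made 35% of its change in bond order. Over all three, the three forming and breaking bonds have made 47% of their change in bond order on average. As for the course of the step, along the path the bonds change in one stage.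

Now your question about the height. The convention comes before the number: energies are given in electronic energy at ωB97M-V/def2-TZVP//B3LYP-D3(BJ)/def2-SVP in the gas phase, unless something else is named, and a barrier is counted from the minimum at the reactant end of the path. The calculation gives a 41.2 kcal/mol barrier in electronic energy above the minimum at the reactant end of the path at ωB97M-V/def2-TZVP//B3LYP-D3(BJ)/def2-SVP in the gas phase. For the whole step it gives a reaction energy of -13.5 kcal/mol in electronic energy between the minima at the two ends of the path at ωB97M-V/def2-TZVP//B3LYP-D3(BJ)/def2-SVP in the gas phase.

That leaves the verdicts, guess by guess. On the height of the climb, the blind forecast of 36.0 kcal/mol for the barrier in electronic energy above the minimum at the reactant end of the path at ωB97M-V/def2-TZVP//B3LYP-D3(BJ)/def2-SVP in the gas phase came out 5.2 kcal/mol too low. On the new bond to the methoxy oxygen, the blind forecast of 1.98 Å for C4-O5 at the transition state came out 0.17 Å too short. On the ring bond that opens, the forecast of 2.02 Å for C4-O7 came out 0.28 Å too short. On the place of the saddle point along the path, the blind forecast that the transition state would be central holds: the transition state is central.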